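Start with what sits on the reacting atoms. In `CC(=O)[C:4]#[N+:2][S-:7]`, C4 carries an acetyl group and is triply bonded to N2, and the chain ends in S7, with a formal plus charge on nitrogen and a formal minus charge on sulfur. In `[O:3]=[CH:9]c1cccs1`, C9 is an aldehyde carbon that carries one hydrogen and a thiophene ring, and O3 is double-bonded to it. The reaction as drawn is `CC(=O)[C:4]#[N+:2][S-:7].c1csc([CH:9]=[O:3])c1>>CC(=O)[C:4]1=[N:2][S:7][O:3][C@@H:9]1c1cccs1`. C4-C9 forms and S7-O3 forms, so a five-membered ring closes through C4, N2, S7, O3 and C9. The acetyl group stays on C4 and the thiophene ring stays on C9. C9-O3 drops to a single bond, and C4-N2 is drawn as a double bond in the product.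

The step drawn here, read from left to right, is a 1,3-dipolar cycloaddition of a nitrile sulfide to a carbonyl group. This way round is computed here as a rival to the other one; whether partners of these two kinds take it in an experiment is not said here.

How high is the barrier to this step? And which number is meant, when one saddle point can be quoted in several kinds of energy and from two starting points?

Unless something else is named, an energy here is an electronic energy at ωB97M-V/def2-TZVP on geometries from B3LYP-D3(BJ)/def2-SVP in the gas phase, and a barrier is counted from the separated molecules. For these two partners the calculation finds a barrier of 15.5 kcal/mol in electronic energy above the separated molecules at ωB97M-V/def2-TZVP//B3LYP-D3(BJ)/def2-SVP in the gas phase. Now take the kinds of energy in turn. The first correction leaves a barrier of 16.4 kcal/mol in electronic energy with zero-point energy above the separated molecules at ωB97M-V/def2-TZVP//B3LYP-D3(BJ)/def2-SVP in the gas phase. The enthalpy of activation is the difference in enthalpy between the saddle point and the starting molecules: electronic energy plus zero-point and thermal energy, with the pressure-volume term included. Here the saddle point has a barrier of 15.8 kcal/mol in enthalpy above the separated molecules at ωB97M-V/def2-TZVP//B3LYP-D3(BJ)/def2-SVP in the gas phase. Free energy comes next, with a barrier of 29.9 kcal/mol in free energy (harmonic, 1 atm) above the separated molecules at ωB97M-V/def2-TZVP//B3LYP-D3(BJ)/def2-SVP in the gas phase. Changing the treatment of the low modes gives a barrier of 30.5 kcal/mol in free energy (low modes after Grimme, 1 atm) above the separated molecules at ωB97M-V/def2-TZVP//B3LYP-D3(BJ)/def2-SVP in the gas phase. Changing the standard state instead leads to a barrier of 28.0 kcal/mol in free energy (harmonic, 1 M) above the separated molecules at ωB97M-V/def2-TZVP//B3LYP-D3(BJ)/def2-SVP in the gas phase. With both changes in place the calculation has a barrier of 28.7 kcal/mol in free energy (low modes after Grimme, 1 M) above the separated molecules at ωB97M-V/def2-TZVP//B3LYP-D3(BJ)/def2-SVP in the gas phase.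

All of these count from the separated molecules. The two partners also form a complex at the reactant end of the path, and that minimum is a second zero. From there the calculation places a barrier of 19.6 kcal/mol in electronic energy above the complex of the two partners at ωB97M-V/def2-TZVP//B3LYP-D3(BJ)/def2-SVP in the gas phase. The same zero carries a barrier of 23.4 kcal/mol in free energy (harmonic, 1 M) above the complex of the two partners at ωB97M-V/def2-TZVP//B3LYP-D3(BJ)/def2-SVP in the gas phase. How far apart do the two zeros lie? Counted from the complex of the two partners the barrier in electronic energy at B3LYP-D3(BJ)/def2-SVP in the gas phase is 7.4 kcal/mol higher than counted from the separated molecules. One caution: in a basis of this size each partner borrows the other's basis functions once the two are close, which lowers the complex and the transition state by a few kcal/mol against the separated molecules (basis-set superposition).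

Where does the step lead? The ring closure has a reaction energy in electronic energy between the minima at the two ends of the path at ωB97M-V/def2-TZVP//B3LYP-D3(BJ)/def2-SVP in the gas phase that comes to -24.3 kcal/mol. The step also shows a reaction energy in electronic energy between the minima at the two ends of the path at B3LYP-D3(BJ)/def2-SVP in the gas phase that comes to -8.2 kcal/mol.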